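`C=[C:3]=[N:7][CH:2]1C[CH:1]1C`

Which bonds have to be made and broken, among C2-C3, C1-N7, C2-C1 and N7-C3, in `C=[C:3]=[N:7][CH:2]1C[CH:1]1C>>C=[C:3]1[N:7]2[CH:2]1C[CH:1]2C`? What changes in this step is this: a carbon-carbon bond forms, a carbon-nitrogen bond forms, a carbon-carbon bond breaks and a carbon-nitrogen double bond becomes a single bond; the class of this step holds steps that start from one molecule, taken from a public data set and computed anew, that share one pattern of such changes with it. The class takes in which changing bonds share an atom and leaves out all else in a structure; in size the members go up to 10 non-hydrogen atoms.

What is the reactant? Its ring has three carbon atoms: C1, C2 and one methylene carbon. C1 bears a methyl group and a hydrogen. C2 bears a hydrogen and N7, which links the ring to an open chain. In that chain N7 has a double bond to C3, and C3 has another double bond to a terminal methylene carbon. C3 therefore stands between two double bonds and bears no hydrogen.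

Which atoms are joined, and which parted? C2-C1 breaks, and the three-membered carbon ring is lost. C2-C3 forms, and so does C1-N7. N7-C3 drops to a single bond.

What is new in the product? It has two new rings, and they share N7 and C2. The three-membered ring holds C2, C3 and N7. The four-membered ring holds N7, C2, the methylene carbon and C1. N7 now bears C1, C2 and C3. C3 now bears C2, N7 and the exocyclic methylene group through its remaining double bond. C1 now bears N7, and C2 now bears C3.

B3LYP-D3(BJ)/def2-SVP, gas phase, for energies, geometries and harmonic frequencies alike; in this class one molecule passes through the saddle point, and both barriers count from the minimum at the reactant end of the path. No vibration is ever at rest; what all of them keep at absolute zero is the zero-point energy, and its change enters the barrier. A correction of -1.3 kcal/mol leads from this step's barrier of 68.2 kcal/mol in electronic energy to 66.9 kcal/mol with zero-point energy. 99 steps of the class are counted: their median correction is -2.4 kcal/mol, and four of five run from -3.3 kcal/mol to -1.5 kcal/mol; this step's correction lies over that range. Taking 2.4 kcal/mol off the electronic barrier of each of these steps gave the one with zero-point energy to within 0.9 kcal/mol in at least four cases in five: the margin to keep. What the median correction gives here, 65.8 kcal/mol, misses the computed 66.9 kcal/mol by 1.1 kcal/mol: outside the margin.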